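Here is the step we have on the board today: `COC(=O)[CH:4]=[N+:7]=[N-:1].CC[N:5]=[C:3]=[S:2]>>CC/[N:5]=[C:3]1\[N:1]=[N:7][C@H:4](C(=O)OC)[S:2]1`. Let us read the left side slowly. C4 carries one hydrogen and the ester group, and from C4 the chain runs through N7 to the terminal nitrogen N1, with a formal positive charge on N7 and a formal negative charge on N1. In the other molecule the ethyl group sits on N5, and C3 stands between N5 and S2 with a double bond to each. Now the right side. Two bonds form, C4-S2 and N1-C3, and C4-N7 and S2-C3 each drop to a single bond. C4 keeps its hydrogen and its ester group. N5 keeps its ethyl group and stands outside the new ring, doubly bonded to C3. The product `CC/N=C1\N=N[C@H](C(=O)OC)S1` carries no formal charges, and its ring has five members.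

The step drawn here, read from left to right, is a 1,3-dipolar cycloaddition of a diazo compound to an isothiocyanate. This way round at the carbon-sulfur double bond is one of several ways in which these two partners could add: at either double bond of the isothiocyanate group, and either way round at each; calculation alone does not settle which way such partners take in an experiment.

We take this way round as drawn and ask about its saddle point. How high is it? Counted from where? And how far does the number move if we keep every geometry and change only the level? Let us take these in turn and write each answer next to its question.

Energies are given in electronic energy at ωB97M-V/def2-TZVP//B3LYP-D3(BJ)/def2-SVP in the gas phase and a barrier is counted from the separated molecules, unless something else is named. For our saddle point the calculation gives a 30.2 kcal/mol barrier at ωB97M-V/def2-TZVP//B3LYP-D3(BJ)/def2-SVP in the gas phase, in electronic energy, above the separated molecules. The two partners also meet in a complex, the minimum at the reactant end of the path, and we can start the count from there. From that complex the same saddle point has a 37.4 kcal/mol barrier at ωB97M-V/def2-TZVP//B3LYP-D3(BJ)/def2-SVP in the gas phase, in electronic energy, above the complex of the two partners.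

How far apart do the two zeros lie at the level of the geometries? Counted from the complex of the two partners the barrier in electronic energy at B3LYP-D3(BJ)/def2-SVP in the gas phase is 10.1 kcal/mol higher than counted from the separated molecules. The depth of the complex is no sharp number here: in a double-zeta basis close partners borrow each other's basis functions, and that lowers both the complex and the transition state by a few kcal/mol against the separated molecules.

Now we go back to the separated molecules and keep the saddle point and both minima exactly where they are. What does each level make of them? With the saddle point and the minima on both sides kept as optimised at B3LYP-D3(BJ)/def2-SVP, the barrier in electronic energy above the separated molecules in the gas phase comes to 26.9 kcal/mol at B3LYP-D3(BJ)/def2-SVP, 26.5 kcal/mol at PBE0-D3(BJ)/def2-SVP, 31.7 kcal/mol at ωB97X-D/def2-SVP and 30.2 kcal/mol at ωB97M-V/def2-TZVP. Let us write the shifts beside that row, each against the level of the geometries. From B3LYP-D3(BJ)/def2-SVP to PBE0-D3(BJ)/def2-SVP//B3LYP-D3(BJ)/def2-SVP the barrier, counted from the separated molecules, moves by 0.4 kcal/mol: the two values count as about the same; both barriers are in electronic energy in the gas phase. From B3LYP-D3(BJ)/def2-SVP to ωB97X-D/def2-SVP//B3LYP-D3(BJ)/def2-SVP the barrier, counted from the separated molecules, rises by 4.8 kcal/mol; both barriers are in electronic energy in the gas phase.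

That leaves the other end of the path. Where does the step lead? The path has a reaction energy of 7.9 kcal/mol at B3LYP-D3(BJ)/def2-SVP in the gas phase, in electronic energy, between the minima at the two ends of the path. The same path has a reaction energy of -1.5 kcal/mol at ωB97M-V/def2-TZVP//B3LYP-D3(BJ)/def2-SVP in the gas phase, in electronic energy, between the minima at the two ends of the path.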